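Bonds to make and break in `c1cc([CH:3]=[CH2:4])cs1.Fc1cc(F)cc([C:9](=[O:6])[O:8][OH:10])c1>>c1cc([C@@H:3]2[CH2:4][O:10]2)cs1.Fc1cc(F)cc([C:9]([OH:6])=[O:8])c1`: C4-O10, C3-O10 and H10-O6 form, O10-H10 and O10-O8 break. As drawn, from left to right, this step is an epoxidation of an alkene by a peracid (the Prilezhaev reaction).

Start with the alkene partner, `[CH2:4]=[CH:3]c1ccsc1`. It's a thiophene, a five-membered ring of four carbons and one sulfur, with a vinyl group on a ring carbon that has no bond to sulfur. C3 is the vinyl carbon joined to that ring and carries one hydrogen. C4 is the methylene end, with two hydrogens and no substituent.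

Now the oxidant, `[O:6]=[C:9]([O:8][OH:10])c1cc(F)cc(F)c1`. It's a peracid on a benzene ring with two fluorines, meta to each other and each meta to the ring carbon that bears C9. C9 carries O6 as its carbonyl oxygen and O8 by a single bond. O8 is joined to O10, and O10 carries H10, giving the chain C9, O8, O10, H10.

Note what O10 does: it gives up both its bonds, to O8 and to H10, and takes on C3 and C4. H10 goes across to O6, the carbonyl oxygen of the same molecule. C4-C3 drops to a single bond. C9-O6 drops to a single bond and O8-C9 rises to a double bond, and the two oxygens on C9 trade roles.

New in `c1cc([C@@H:3]2[CH2:4][O:10]2)cs1` is a three-membered ring of C3, C4 and O10, an epoxide, with C3 still bearing the thiophene ring and drawn with a defined configuration. The peracid ends up as the carboxylic acid `[O:8]=[C:9]([OH:6])c1cc(F)cc(F)c1`, with O8 as its carbonyl oxygen and the former H10 on O6.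

Electronic energies in the gas phase, barriers from the separated molecules; both levels on geometries from B3LYP-D3(BJ)/def2-SVP. Between B3LYP-D3(BJ)/def2-SVP and ωB97M-V/def2-TZVP this step's barrier moves by +11.5 kcal/mol: from 9.7 kcal/mol to 21.2 kcal/mol. Over 176 steps of the class, computed alike, that change has a median of +12.2 kcal/mol; its middle eight tenths run from +10.9 kcal/mol to +13.4 kcal/mol: this step lies inside that span. In eight of ten or more of these steps the class's median, added to the barrier at B3LYP-D3(BJ)/def2-SVP, gave the barrier at ωB97M-V/def2-TZVP to within 1.3 kcal/mol: on a next step of the class computed alike allow for that much. This step's own sum, 21.9 kcal/mol, misses its barrier at ωB97M-V/def2-TZVP by 0.7 kcal/mol: within the allowance; without the median added the miss is 11.5 kcal/mol; this step is one of the 176 steps counted.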